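Student: How high is the barrier for this carbon shift, and what does the transition state look like?

Begin with what the forecaster could see, and what not. It had the two drawn structures, the list of bonds that change, and the level and medium of the calculation. It had none of the calculated values. The reactant is `C=[C:8]([C:6](=C)N)/[C:2](N)=[N:7]\C` and the product is `C=[C:8]=[C:2](N)[N:7](C)[C:6](=C)N`. Read side by side, the drawings show that C6-N7 forms and C8-C6 breaks. C6 carries an amino group and a terminal methylene group in both structures, and N7 carries a methyl group. Between the two pictures C2-C8 rises to a double bond and C2-N7 drops to a single bond. In the product C8 is the middle carbon of an allene. The four reacting atoms C8, C2, N7 and C6 form a ring of four atoms at the transition state.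

The forecaster reasoned that the number of bonds stays the same, so that the new bond and the old bond would both have to be engaged in the four-membered arrangement. It reasoned that such a shift of a carbon group should be costly, on the mistaken premise that the migrating carbon must bridge two atoms joined by a double bond; the bridged atoms, C8 and N7, are in fact each bonded to C2 and not to each other. The forecaster thought that the amino groups and the unit around C2 and N7 would soften this cost. The forecaster judged that the product should be less stable than the reactant because conjugation between the carbon-carbon double bonds would be given up. On the geometry, the forecaster expected a new bond fairly well made and an old bond clearly stretched, and it expected the breaking bond to be the longer of the two. The forecaster concluded that the transition state should be called central.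

Now to what the calculation gives, beginning with geometry. The saddle point shows lengths of 1.56 Å for C6-N7 and 1.84 Å for C8-C6 at the transition state. A word on definitions: charges are IAO charges and bond orders are Wiberg bond orders in the IAO basis, at B3LYP-D3(BJ)/def2-SVP on the data set's geometries. On how far each bond has changed: C6-N7 has made 72% of its change in bond order at the transition state, and C8-C6 has made 41% of its change in bond order. The average over the pair: the two forming and breaking bonds have made 57% of their change in bond order on average.

For the energies a convention is needed: what follows is electronic energy at B3LYP-D3/TZVP in the gas phase wherever nothing else is named, with each barrier counted from the reactant as the data set optimised it on its own. The RGD1 data set reports no path followed from this saddle point at a DFT level; it assigned the saddle point to this reaction with a trained classifier; the energies, at B3LYP-D3/TZVP, are the set's own, and the bond orders and charges are ours, at B3LYP-D3(BJ)/def2-SVP on the set's geometries. The calculation gives a barrier in electronic energy at B3LYP-D3/TZVP in the gas phase (above the reactant as the data set optimised it on its own) that comes to 69.9 kcal/mol. Between the two sides it gives a reaction energy in electronic energy at B3LYP-D3/TZVP in the gas phase (between the molecules of the two sides, each as the data set optimised it on its own) that comes to 29.7 kcal/mol. For the back reaction it gives a reverse barrier of 40.2 kcal/mol in electronic energy at B3LYP-D3/TZVP in the gas phase (above the product as the data set optimised it on its own).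

The verdicts come item by item. On the barrier: the blind forecast of 43.0 kcal/mol for the barrier in electronic energy at B3LYP-D3/TZVP in the gas phase (above the reactant as the data set optimised it on its own) lies 26.9 kcal/mol under the calculated value. On the forming bond: the blind forecast of 1.95 Å for C6-N7 at the transition state is 0.39 Å longer than the calculated value. On the breaking bond: the forecast of 2.15 Å for C8-C6 is 0.31 Å longer than the calculated value. On the position of the saddle point: the blind forecast that the transition state would be central holds: the saddle point is central.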